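The reactant `O=[C:8]1[O:7][CH2:2][C@@:9]12CO2` holds a four-membered ring made of C8, O7, C2 and C9. C8 is a carbonyl carbon, O7 the ring oxygen beside it, C2 a methylene group. C9 is a spiro carbon: it also belongs to a three-membered ring with one oxygen and one further methylene group.

Which bonds must change can be read from the products `[CH2:2]=[C:9]1CO1` and `O=[C:8]=[O:7]`. C8-C9 breaks. O7-C2 breaks. C2-C9 rises to a double bond, and C8-O7 rises to a double bond as well. The four reacting atoms are the four atoms of the ring, so the transition state is a ring of four.

What would one expect for the height of the climb? The forecaster reasoned that the alkene formed on the three-membered ring would be an awkward one. It reasoned that part of the driving force would be spent on it, so the barrier should stay high.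

What would one expect for the sequence and the course? The forecaster expected O7-C2 to give way before C8-C9. It reasoned that the departing fragment could spread negative charge over two oxygens and, mistakenly, that positive charge at C2 would be shared toward C9 with help from the lone pairs of the neighbouring ring oxygen; while C8-C9 is intact, C9 is saturated, so the oxygen on it is not conjugated with C2. It thought that cleaving C8-C9 first would put charge where no such help could be had; for positive charge that too is mistaken, since C8 and C9 are each bonded directly to oxygen. The forecaster held that no intermediate could persist, since C8-C9 would have nothing to keep it once the other bond had gone. With one bond partly cleaved and the other starting, it expected a transition state midway along the path.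

Two conventions are needed for the walk along the path. For the energies, what follows is electronic energy at B3LYP-D3(BJ)/def2-SVP in the gas phase wherever nothing else is named, with each barrier counted from the minimum at the reactant end of the path. For the bonds, the bond orders are of Wiberg's kind, in the IAO basis.

Where do the two ring bonds stand near the reactant end of the stretch? The calculation gives this answer for the lactone ring: at 2% of the stretch of the path in which the bonds change the electronic energy at B3LYP-D3(BJ)/def2-SVP in the gas phase is 17.3 kcal/mol above the minimum at the reactant end of the path, with C8-C9 at 1.51 Å (bond order 0.90), O7-C2 at 1.77 Å (0.82).

How high is the top? The calculation gives a 47.9 kcal/mol barrier in electronic energy above the minimum at the reactant end of the path at B3LYP-D3(BJ)/def2-SVP in the gas phase. Beside it stands a 53.0 kcal/mol barrier in electronic energy above the minimum at the reactant end of the path at ωB97M-V/def2-TZVP//B3LYP-D3(BJ)/def2-SVP in the gas phase. On the height, the blind forecast of 40.0 kcal/mol for the barrier in electronic energy above the minimum at the reactant end of the path at B3LYP-D3(BJ)/def2-SVP in the gas phase came out 7.9 kcal/mol too low.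

Where on the stretch does the top lie? According to the calculation, the transition state lies at 54% of the stretch of the path in which the bonds change. On its position, the blind forecast that the transition state would be central holds: judged by how far the bond changes have come, the transition state is central.

How do the two cleaving bonds compare at that place? In the calculation, O7-C2 is further along than C8-C9 at the transition state. On the sequence along the whole path, the blind forecast that O7-C2 would change before C8-C9 along the path has the numbers leaning in its favour: they put O7-C2 ahead, though not by enough on every measure for a firm call.

What remains of the ring beyond the top, where the carbon dioxide fragment is parting from the methylene-bearing ring? There the calculation shows that at 76% of the stretch of the path in which the bonds change the electronic energy at B3LYP-D3(BJ)/def2-SVP in the gas phase is 35.4 kcal/mol above the minimum at the reactant end of the path, with C8-C9 at 2.00 Å (bond order 0.21), O7-C2 at 2.27 Å (0.04).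

Does the path pause anywhere between the two ends? On its course, the blind forecast that the path would run in one stage holds: the path runs in one stage.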